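Given `[O:6]=[C:5](N(c1sc(-c2ccccc2)c(c1C(=O)OCC)C)C)[O:2][C:4]([CH3:3])(C)C>>c1(ccccc1)-c1c(C)c(c(N(C)[C:5](=[O:2])[OH:6])s1)C(=O)OCC.[CH2:3]=[C:4](C)C`, the forecaster pictured a single cyclic shift in which O6 would take H3 from C3 as O2-C4 broke. This is a loss of isobutene from a tert-butyl carbamate. As drawn, O6-H3 forms, O2-C4 and C3-H3 break, C5-O6 falls to a single bond, and both C5-O2 and C4-C3 rise to double bonds. C4 is a tertiary carbon, bonded to O2, to C3 and to two methyl groups. The nitrogen carries a methyl group, C5 and a thiophene ring, and that ring also bears an ethyl ester, a methyl group and a phenyl group.

The forecaster reasoned that O2-C4 would run in front of the proton transfer. It argued that C4 would carry strong cationic character and that the carbamate unit would resemble an incipient anion. The forecaster expected a strongly stretched O2-C4 at the saddle. The proton should sit between C3 and O6, a little nearer to oxygen. It reasoned that the carbonyl oxygen would be basic and that the developing cation would acidify the methyl hydrogens.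

For the barrier, the forecaster thought the nitrogen lone pair would make O6 more basic and help it take up the proton. It judged that the electron-poor ring with its ester group would compete for that lone pair. The forecaster argued that the ring would make the leaving carbamate a better anion. In the forecaster's view the lone pair and the ring would each lower the barrier slightly. The forecaster reasoned that the gas phase would offer nothing to stabilise the charge separation, and it concluded that the barrier would get no help from that side.

A neural network potential named OrbMol v2 provided energies and structures. The potential imitates ωB97M-V with def2-TZVPD. Electronic energies were corrected by a small network trained on related steps at the potential's target DFT level. Barriers count from the minimum on the reactant side, as gas-phase electronic energy.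

Energy comes next. This step has a barrier that comes to 42.8 kcal/mol. The blind forecast of 40.5 kcal/mol for the barrier proved 2.3 kcal/mol too low. The step as a whole carries an energy change of 12.9 kcal/mol, from one end of the path to the other, where the products lie together as one complex. The path was followed from a single starting conformer.

Now the geometry. The bond orders are of Wiberg's kind, taken from GFN2-xTB. For the two bonds that break, the computed structure has O2-C4 of length 1.46 Å at the path's start alongside a C3-H3 distance of 1.09 Å at the reactant end of the path. On the carbon side of H3, the computation returns C3-H3 at 1.26 Å in the transition structure with a bond order of 0.53 for C3-H3. Among the heavy atoms stand a bond order of 1.35 for C5-O6, a bond order of 1.45 for C5-O2 and a bond order of 1.36 for C4-C3.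

The new bond O6-H3 comes with an O6-H3 separation of 0.98 Å in the path's last minimum. The same two atoms also show a bond order of 0.29 for O6-H3 in the transition state and an O6-H3 distance of 1.39 Å in the transition structure. The forecast of 1.30 Å for O6-H3 lay 0.09 Å too short. The guess that the proton would sit nearer to oxygen did not hold, as it lies nearer to C3 at the saddle.

That leaves O2-C4. Here the computation finds a bond order of 0.20 for O2-C4 and an O2-C4 distance of 2.17 Å in the transition structure. The forecast of 2.40 Å for O2-C4 ended up 0.23 Å too long. Zero-point energy is missing from the electronic energies, and a hydrogen moves in this step.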